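`Br[C:5]([CH:2]=[CH2:8])=[CH2:4].C/[N:9]=[CH:7]/C1CCC1`

How much does the barrier of this step depend on the level of theory?

Begin with the ring of six reacting atoms at the saddle point, C4, C5, C2, C8, N9 and C7, in the step `Br[C:5]([CH:2]=[CH2:8])=[CH2:4].C/[N:9]=[CH:7]/C1CCC1>>C[N:9]1[CH2:8][CH:2]=[C:5](Br)[CH2:4][C@@H:7]1C1CCC1`. The step drawn here, read from left to right, is a hetero-Diels-Alder reaction of a diene with a heterodienophile.

Now read the structures. C4 and C8 are the two methylene ends of the diene `[CH2:8]=[CH:2][C:5](=[CH2:4])Br`, and bromine sits on C5. In the heterodienophile `C/[N:9]=[CH:7]/C1CCC1`, N9 carries a methyl group and C7 carries a cyclobutyl group. C4-C7 and C8-N9 are the two bonds that form. Along the path, C5-C2 rises to a double bond, while C4-C5, C2-C8 and C7-N9 each drop to a single bond. The product `C[N:9]1[CH2:8][CH:2]=[C:5](Br)[CH2:4][C@@H:7]1C1CCC1` holds a six-membered ring with bromine on C5.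

This saddle point is endo, with cyclobutyl as the reference group. It and the minima on both sides were optimised at B3LYP-D3(BJ)/def2-SVP. The levels M06-2X/6-31G(d) and M06-2X/def2-TZVP are single points on those geometries.

So two questions are open. In which direction does each single-point level shift the barrier, and by how much? And how high is the barrier at each level?

Before any energy appears, one convention: unless the sentence names something else, read every energy as electronic energy at B3LYP-D3(BJ)/def2-SVP in the gas phase and every barrier as measured from the separated molecules.

Take the shifts in turn. With B3LYP-D3(BJ)/def2-SVP as the reference, M06-2X/6-31G(d)//B3LYP-D3(BJ)/def2-SVP gives a barrier, counted from the separated molecules, that is 2.2 kcal/mol higher, in electronic energy in the gas phase. The other single point keeps that functional and changes the basis set: with B3LYP-D3(BJ)/def2-SVP as the reference, M06-2X/def2-TZVP//B3LYP-D3(BJ)/def2-SVP gives a barrier, counted from the separated molecules, that is 5.2 kcal/mol higher, in electronic energy in the gas phase.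

Now the barriers themselves, in the same order. The geometry's own level gives the step a 17.3 kcal/mol barrier in electronic energy above the separated molecules at B3LYP-D3(BJ)/def2-SVP in the gas phase. The next single point yields a 19.5 kcal/mol barrier in electronic energy above the separated molecules at M06-2X/6-31G(d)//B3LYP-D3(BJ)/def2-SVP in the gas phase. The remaining one yields a 22.5 kcal/mol barrier in electronic energy above the separated molecules at M06-2X/def2-TZVP//B3LYP-D3(BJ)/def2-SVP in the gas phase.

What about the whole step, from the separate reactants to the product? The calculation puts it at a -34.9 kcal/mol reaction energy in electronic energy between the separate, relaxed molecules of the two sides at B3LYP-D3(BJ)/def2-SVP in the gas phase. The next single point yields a -39.8 kcal/mol reaction energy in electronic energy between the separate, relaxed molecules of the two sides at M06-2X/6-31G(d)//B3LYP-D3(BJ)/def2-SVP in the gas phase. The remaining one yields a -34.0 kcal/mol reaction energy in electronic energy between the separate, relaxed molecules of the two sides at M06-2X/def2-TZVP//B3LYP-D3(BJ)/def2-SVP in the gas phase.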